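`CC(=O)[N-:3][N+:2](C)=[CH2:6].N#C[CH:4]=[CH2:7]`

Two bonds have to be made, C6-C7 and N3-C4, and nothing in the drawing has to be broken outright. That is the whole ledger, and it is worth checking against the structures before trusting it.

One partner is `CC(=O)[N-:3][N+:2](C)=[CH2:6]`. Its methylene carbon C6 is double-bonded to the positively charged N2, which carries a methyl group and is joined to the negatively charged N3; N3 in turn bears the acetyl group. The other partner is `N#C[CH:4]=[CH2:7]`, an alkene whose carbon C4 carries the cyano group and whose other end, C7, is a plain methylene. The product is `CC(=O)[N:3]1[N:2](C)[CH2:6][CH2:7][C@H:4]1C#N`. Reading round it gives N3, N2, C6, C7 and C4, a ring of five atoms with the formal charges gone. C6-N2 drops to a single bond, and C7-C4 drops to a single bond as well. The shape of the transition state in the calculation is endo.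

So much can be read off the drawings. What cannot be read off them? Where on the path does the energy peak, and how high? Do the two new bonds change as one, or one after the other? And how far apart are the atoms at a given point on the way?

Any answer in terms of bond orders needs a definition. Here the bond orders are of Wiberg's kind, in the IAO basis and the charges are IAO charges. Any answer in terms of energy needs a convention too: the level is B3LYP-D3(BJ)/def2-SVP in the gas phase and the energies are given in electronic energy, unless something else is named; a barrier is counted from the complex of the two partners.

Start on the reactant side and look at the two gaps that must close, from the methylene of the one partner to the methylene of the other, and from the acylated nitrogen to the carbon that bears the cyano group. In the computed path, 25% into the stretch of the path in which the bonds change, the electronic energy at B3LYP-D3(BJ)/def2-SVP in the gas phase stands at 4.7 kcal/mol above the complex of the two partners; C6-C7 is 2.32 Å long (bond order 0.26), N3-C4 is 2.45 Å long (0.16).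

What is the top of the climb, then? The search for the saddle point returns a 5.2 kcal/mol barrier in electronic energy above the complex of the two partners at B3LYP-D3(BJ)/def2-SVP in the gas phase. A sceptic asks at once whether that figure depends on the method, and a second functional on the same geometry yields a 9.4 kcal/mol barrier in electronic energy above the complex of the two partners at ωB97M-V/def2-TZVP//B3LYP-D3(BJ)/def2-SVP in the gas phase.

Where does this summit stand along the path? According to the calculation, the transition state comes at 34% of the stretch of the path in which the bonds change.

Now the question of sequence, which a single point of the path leaves open. Followed over its whole length, along the path C6-C7 changes before N3-C4. How is that pinned down in numbers? By the place at which each bond passes the midpoint of its change: C6-C7 is half changed at 41% of the stretch of the path in which the bonds change, and N3-C4 is half changed at 65% of that stretch.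

Does the sequence mean that the path pauses somewhere between the two closures? On that the computed profile is plain: the path has a single stage.

What remains is the product end. The things to look at there are the same two distances, now ring bonds, and the energy relative to where the partners began. At the close of the path, 99% into the stretch of the path in which the bonds change, the electronic energy at B3LYP-D3(BJ)/def2-SVP in the gas phase stands at 28.2 kcal/mol below the complex of the two partners; C6-C7 is 1.56 Å long (bond order 0.97), N3-C4 is 1.62 Å long (0.86).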